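`C/[CH:5]=[N+:6](/C)[O-:9].C/[N:4]=[CH:2]/CC(F)(F)F`

Start with the ring of five reacting atoms at the saddle point, C5, N6, O9, C2 and N4, where the bonds change: `C/[CH:5]=[N+:6](/C)[O-:9].C/[N:4]=[CH:2]/CC(F)(F)F>>C[C@H:5]1[N:6](C)[O:9][C@@H:2](CC(F)(F)F)[N:4]1C`. As drawn, from left to right, this step is a 1,3-dipolar cycloaddition of a nitrone to an imine. The nitrone is the left-hand molecule. C5 carries one hydrogen and a methyl group and is double-bonded to N6. N6 carries a methyl group and O9, with a formal positive charge on N6 and a formal negative charge on O9. The imine is the right-hand molecule. Its N4 carries a methyl group and is double-bonded to C2, and C2 carries one hydrogen and a methylene that ends in the trifluoromethyl group. Two bonds form: C5-N4 forms between the nitrone's carbon and the imine's nitrogen, and O9-C2 forms between the nitrone's oxygen and the imine's carbon. C5-N6 drops to a single bond, and N4-C2 drops to a single bond. The product is a saturated five-membered ring with both formal charges gone: C5 now bears N4 beside N6, C2 now bears O9 beside N4, and each of these two carbons is a stereocentre. The two barriers told here count from the separated molecules; in this class two molecules meet at the saddle point; all at B3LYP-D3(BJ)/def2-SVP, geometries and harmonic frequencies too, as ideal gases at 298.15 K and 1 atm each. The Gibbs free energy of activation is the electronic barrier plus the changes in zero-point energy and thermal enthalpy, plus the entropy term, which is minus the temperature times the change in entropy. This step's barrier goes from 7.3 kcal/mol in electronic energy to 23.1 kcal/mol in free energy: by +15.8 kcal/mol. Two molecules become one unit at the saddle point, so free motion turns into vibration: the entropy term alone comes to +14.6 kcal/mol. 64 steps of the class are counted: their median correction is +15.0 kcal/mol, and four of five run from +14.4 kcal/mol to +15.8 kcal/mol; this step's correction lies at the upper end of that range. Adding 15.0 kcal/mol to the electronic barrier of each of these steps gave the one in free energy to within 0.8 kcal/mol in at least four cases in five: the margin to keep. For this step the sum is 22.3 kcal/mol, the computed barrier 23.1 kcal/mol: a gap of 0.8 kcal/mol, inside the margin.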